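`c1ccc(Oc2ccc[c:7]([N+:4]#[C-:8])c2)cc1`

Let us start with the drawing, and I want you to read it with me before anything else. You have two benzene rings, six atoms each, joined through a single oxygen. On one of these rings sits the group that reacts. Its ring carbon is C7, and the oxygen stands meta to it. What hangs on C7? A nitrogen, N4, and on N4 a terminal carbon, C8, joined to it by a triple bond. Now check the formal charges: plus on N4, minus on C8. C8 has no other neighbour at all. Here is the whole step as drawn: `c1ccc(Oc2ccc[c:7]([N+:4]#[C-:8])c2)cc1>>c1ccc(Oc2ccc[c:7]([C:8]#[N:4])c2)cc1`.

As drawn, from left to right, this step is a rearrangement of an isocyanide to a nitrile.

What must change? Compare the two sides atom by atom. On the left C7 is bonded to N4; on the right C7 is bonded to C8. So the C7-N4 bond breaks and the C7-C8 bond forms. N4 and C8 stay joined by a triple bond on both sides, the formal charges are gone on the right, and the oxygen and the second ring stand as they did.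

That leaves you with questions for the calculation. How high is the barrier? Where along the path does the transition state lie? How many stages does the path have? And do the two bonds change together or one after the other? Keep those in mind while we walk from the reactant end to the product end.

Let us settle our terms. Barriers are counted from the minimum at the reactant end of the path; unless something else is named they are given in electronic energy, in the gas phase, at B3LYP-D3(BJ)/def2-SVP. Also, the bond orders are of Wiberg's kind, in the IAO basis and the charges are IAO charges.

Now look at C7 and its two distances, one to C8 and one to N4. Where do these atoms stand at a point on the climb? At 27% of the stretch of the path in which the bonds change the electronic energy at B3LYP-D3(BJ)/def2-SVP in the gas phase is 31.7 kcal/mol above the minimum at the reactant end of the path, with C7-C8 at 2.01 Å (bond order 0.20), C7-N4 at 1.49 Å (0.85).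

Now take the two changing bonds, the one that forms and the one that breaks, each on its own. How do they compare along the stretch? C7-C8 reaches half of its change at 54% of the stretch of the path in which the bonds change, and C7-N4 reaches half of its change at 57% of that stretch.

Where, then, is the transition state? The transition state lies at 63% of that stretch, and judged by how far the bond changes have come, the transition state is late. How high does it stand? The summit of the path carries a 42.2 kcal/mol barrier in electronic energy above the minimum at the reactant end of the path at B3LYP-D3(BJ)/def2-SVP in the gas phase, and right beside it stands a 37.2 kcal/mol barrier in electronic energy above the minimum at the reactant end of the path at ωB97M-V/def2-TZVP//B3LYP-D3(BJ)/def2-SVP in the gas phase. And the stages? The path has a single stage.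

Go on past the transition state and look at the same two distances from C7 once more. At 100% of the stretch of the path in which the bonds change the electronic energy at B3LYP-D3(BJ)/def2-SVP in the gas phase is 19.8 kcal/mol above the minimum at the reactant end of the path, with C7-C8 at 1.48 Å (bond order 1.00), C7-N4 at 2.23 Å (0.05). At 100% of that stretch the path is not yet at its end: the energy there lies 39.0 kcal/mol above the minimum at the product end of the path. The step has a reaction energy of -19.2 kcal/mol in electronic energy between the minima at the two ends of the path at B3LYP-D3(BJ)/def2-SVP in the gas phase.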